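Student: How high is the barrier for this ring closure, and how long are the new bonds at the saddle point, compared with what somebody would say from the drawings alone?

Let us begin with what the forecaster could see. It had the drawn structures of both molecules and of the product, the list of bonds that change, the endo shape, the method and the medium. It saw no energy, no length and no bond order from the calculation. Here is the reaction with its labels: `COC(=O)[N-:2][N+:3](C)=[CH2:1].N#CC[CH:7]=[CH2:5]>>COC(=O)[N:2]1[N:3](C)[CH2:1][CH2:5][C@@H:7]1CC#N`. To fix the names, partner A is `[CH2:1]=[N+:3](C)[N-:2]C(=O)OC`, which bears C1, N2 and N3, and partner B is `[CH2:5]=[CH:7]CC#N`, which bears C5 and C7. In the drawing of partner A, the methylene carbon C1 is doubly bonded to the positive nitrogen N3, which carries a methyl group, and N3 is bonded to the negative nitrogen N2, which carries the ester group. In partner B, the unsubstituted end C5 is doubly bonded to C7, and C7 holds a methylene group that ends in the cyano group. C1-C5 forms and N2-C7 forms, so a ring closes. The product is a saturated ring of five atoms with two neighbouring nitrogens.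

Now the reasoning from the drawings. The forecaster mistook the carbon end of partner A for its more nucleophilic end, which in an azomethine imine like this is the terminal nitrogen N2, and reasoned that the carbon end would attack the open, terminal carbon of the alkene. It therefore expected a short carbon-carbon distance at the saddle point. The forecaster thought the lone pair of N2 would be spread into the ester group, so that this nitrogen should be a poorer nucleophile. It also judged that C7 would be the harder carbon to reach, and it expected a long nitrogen-carbon distance there. On the barrier, the forecaster argued that the cyano group would act only weakly on the double bond because a methylene group separates the two. It expected no strong orbital pull from such an alkene. The forecaster assumed that the methyl group on N3 and the ester group on N2 would both stabilise partner A, so that reaching the saddle point should cost more. From one bond that would scarcely have started, the forecaster inferred that the saddle point should come early on the path.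

Then the calculation, starting with geometry. At the carbon end, the optimised saddle point has a C1-C5 distance of 2.25 Å at the transition state. On that length, the forecast of 2.15 Å for C1-C5 is 0.10 Å shorter than the calculated value and counts as a hit. For scale, the finished ring has a C1-C5 distance of 1.54 Å at the product end of the path. At the nitrogen end, the same structure shows an N2-C7 distance of 2.28 Å at the transition state. Here the forecast of 2.50 Å for N2-C7 is 0.22 Å longer than the calculated value. In the product this contact ends as an N2-C7 distance of 1.47 Å at the product end of the path.

Lengths tell only part of how much bonding there is, and for the rest a convention is needed: by bond order is meant the Wiberg bond order in the IAO basis, by charge the IAO charge, at B3LYP-D3(BJ)/def2-SVP. With it, C1-C5 has covered 34% of the way to its product bond order at the transition state, and N2-C7 has covered 27% of the way to its product bond order. The average is also available: the two forming bonds have made 30% of their change in bond order on average. Concerning the place of the saddle point on the path, the blind forecast that the transition state would be early holds: the saddle point is early. The calculation further reports that along the path the bonds change in one stage.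

Before any energy, the convention for energies has to be stated: unless something else is named, an energy here is a free energy (low modes after Grimme, 1 atm) at ωB97M-V/def2-TZVP on geometries from B3LYP-D3(BJ)/def2-SVP in the gas phase, and a barrier is counted from the complex of the two partners. A first way to look at the climb splits it between the two molecules: the 14.0 kcal/mol of electronic energy to distort partner A, the 7.1 kcal/mol of electronic energy to distort partner B and the electronic interaction energy of -23.1 kcal/mol between them add up to the barrier of -2.0 kcal/mol in electronic energy above the separated molecules at B3LYP-D3(BJ)/def2-SVP in the gas phase. The frontier orbitals can be asked which direction of electron flow stands out, and the gap from the HOMO of partner A to the LUMO of partner B at B3LYP-D3(BJ)/def2-SVP, 5.9 eV, and the gap from the HOMO of partner B to the LUMO of partner A at B3LYP-D3(BJ)/def2-SVP, 6.0 eV, are about the same. Across the whole step the calculation finds a reaction energy in free energy (low modes after Grimme, 1 atm) between the minima at the two ends of the path at ωB97M-V/def2-TZVP//B3LYP-D3(BJ)/def2-SVP in the gas phase that comes to -44.9 kcal/mol. Your main question was the height of the barrier, and the computed answer is a 13.3 kcal/mol barrier in free energy (low modes after Grimme, 1 atm) above the complex of the two partners at ωB97M-V/def2-TZVP//B3LYP-D3(BJ)/def2-SVP in the gas phase. The blind forecast of 24.0 kcal/mol for the barrier in free energy (low modes after Grimme, 1 atm) above the complex of the two partners at ωB97M-V/def2-TZVP//B3LYP-D3(BJ)/def2-SVP in the gas phase lies 10.7 kcal/mol over the calculated value.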